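`CC(C)O/C=[C:8]1\[CH2:2][C:7](=O)[O:5]1`

The bonds to be made and broken, C2-C8, C7-O5, C2-C7 and O5-C8, all stand in one drawing: `CC(C)O/C=[C:8]1\[CH2:2][C:7](=O)[O:5]1>>CC(C)OC=[C:8]=[O:5].O=[C:7]=[CH2:2]`. As drawn, from left to right, this step is a [2+2] cycloreversion of a 4-alkylidene beta-lactone to two ketenes. The one reactant, `CC(C)O/C=[C:8]1\[CH2:2][C:7](=O)[O:5]1`, is a lactone with a four-membered ring and an exocyclic alkene. The product side holds two molecules: isopropoxyketene, `CC(C)OC=[C:8]=[O:5]`, and the parent ketene, `[CH2:2]=[C:7]=O`. In the ring, C2-C8 breaks and C7-O5 breaks, and these two bonds lie opposite each other. Neither product contains a bond between two heavy atoms that were unbonded in the reactant. What is new on the product side is two double bonds: C2-C7 rises to a double bond, and O5-C8 rises to a double bond. C2 is the methylene carbon of the ring, with two hydrogens on it, and it becomes the methylene end of the parent ketene. C7 is the lactone carbonyl carbon; it becomes the central carbon of that ketene, and its carbonyl oxygen becomes the ketene oxygen. O5 is the ring oxygen, and it becomes the oxygen of isopropoxyketene. C8 is the ring end of the alkene and becomes the central carbon of isopropoxyketene. The isopropoxy group stands on the other alkene carbon, next to C8, and that carbon becomes the substituted end of isopropoxyketene. A reaction energy here is the product side's energy less the reactant side's, taken between the separate, relaxed molecules of the two sides; throughout this class one molecule becomes two; geometries, harmonic frequencies and energies are all computed at B3LYP-D3(BJ)/def2-SVP in the gas phase; free energies are for ideal gases at 298.15 K, each species at 1 atm. A correction of -17.4 kcal/mol leads from this step's reaction energy of 36.9 kcal/mol in electronic energy to 19.5 kcal/mol in free energy. By itself the entropy term is -13.5 kcal/mol: each of the two products has translation and rotation of its own, where the one reactant had a single share; beside the entropy term stands -3.9 kcal/mol of zero-point energy and thermal enthalpy. Whatever the class, over 8,144 computed steps in which one molecule becomes two, the largest with 24 non-hydrogen atoms, the corrections centre on a median of -15.1 kcal/mol, with four in five between -17.1 kcal/mol and -13.3 kcal/mol; where no class is known, take 15.1 kcal/mol off the electronic reaction energy and keep a margin of 2.0 kcal/mol. The margin is too narrow for some kinds of splitting, though, which take off about 18 kcal/mol. For the 54 steps counted in this class alone the correction has a median of -17.2 kcal/mol and spans -17.7 kcal/mol to -16.9 kcal/mol in four cases of five; this step's own correction lies inside that range. With the class known, take 17.2 kcal/mol off a further step's electronic reaction energy to get the one in free energy, with a margin of 0.5 kcal/mol, as far as that range reaches from the median; it is the correction's spread that the margin measures: how accurate the reaction energy is at this level is another matter. Worked on this step, the rule by the count of molecules gives 21.8 kcal/mol; computed: 19.5 kcal/mol; 2.3 kcal/mol apart, outside the count's margin of 2.0 kcal/mol. With the class's median instead, 36.9 kcal/mol less 17.2 kcal/mol makes 19.7 kcal/mol, 0.2 kcal/mol away from the computed 19.5 kcal/mol, inside the class's margin of 0.5 kcal/mol; of the two the class's rule lands nearer.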